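`Br/[CH:3]=[CH:8]/[CH:4]=[CH2:2].COC(=O)C[CH:9]=[O:7]`

Let us look at what the drawing puts on the reacting atoms. On the diene, C3 carries the bromine, and C2 at the far end is a bare methylene end. On the other molecule, C9 is the aldehyde carbon, double-bonded to O7, and next to it stands a methylene that carries the methyl ester group. We write the step on the board as `Br/[CH:3]=[CH:8]/[CH:4]=[CH2:2].COC(=O)C[CH:9]=[O:7]>>COC(=O)C[C@H:9]1[C@@H:3](Br)[CH:8]=[CH:4][CH2:2][O:7]1`.

The step drawn here, read from left to right, is a hetero-Diels-Alder reaction of a diene with a heterodienophile.

C3-C9 and C2-O7 form, so a six-membered ring closes with O7 in it. C9-O7, C3-C8 and C4-C2 each drop to a single bond, and C8-C4 rises to a double bond.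

The forecaster reasoned that an unactivated aldehyde is a poor two-atom partner. It thought the carbonyl pi bond strong and its orbitals a poor match for the diene. The methylene with its ester group should pull some electron density from the carbonyl and help a little. The bromine on C3 should dampen the donor character of the diene and raise the barrier. For the far end of the path, the forecaster reasoned that trading a carbonyl pi bond and an alkene pi bond for two new single bonds should release energy. It expected the strong carbonyl pi bond and the lost conjugation of the diene to trim that gain. The forecaster expected a moderately exothermic step.

Now we need terms for the count. The setting, unless another is named: electronic energy, ωB97M-V/def2-TZVP//B3LYP-D3(BJ)/def2-SVP, the gas phase, with a barrier measured from the separated molecules. The transition state computed for this step is the endo one; the exo one lies lower in energy.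

The saddle point stands at a barrier that comes to 23.8 kcal/mol above the separated molecules, in electronic energy at ωB97M-V/def2-TZVP//B3LYP-D3(BJ)/def2-SVP in the gas phase. The blind forecast of 27.0 kcal/mol for the barrier in electronic energy above the separated molecules at ωB97M-V/def2-TZVP//B3LYP-D3(BJ)/def2-SVP in the gas phase lies 3.2 kcal/mol over the calculated value.

Let us walk through the kinds of energy. Zero-point energy comes in with a barrier that comes to 26.3 kcal/mol above the separated molecules, in electronic energy with zero-point energy at ωB97M-V/def2-TZVP//B3LYP-D3(BJ)/def2-SVP in the gas phase. Enthalpy is next, with a barrier that comes to 25.1 kcal/mol above the separated molecules, in enthalpy at ωB97M-V/def2-TZVP//B3LYP-D3(BJ)/def2-SVP in the gas phase.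

The free energy of activation is the difference in free energy between the saddle point and its starting point, under a stated temperature and standard state. The harmonic treatment gives a barrier that comes to 41.0 kcal/mol above the separated molecules, in free energy (harmonic, 1 atm) at ωB97M-V/def2-TZVP//B3LYP-D3(BJ)/def2-SVP in the gas phase. Treating the low modes after Grimme brings us to a barrier that comes to 41.2 kcal/mol above the separated molecules, in free energy (low modes after Grimme, 1 atm) at ωB97M-V/def2-TZVP//B3LYP-D3(BJ)/def2-SVP in the gas phase. A change of standard state leaves us with a barrier that comes to 39.1 kcal/mol above the separated molecules, in free energy (harmonic, 1 M) at ωB97M-V/def2-TZVP//B3LYP-D3(BJ)/def2-SVP in the gas phase, and with a barrier that comes to 39.3 kcal/mol above the separated molecules, in free energy (low modes after Grimme, 1 M) at ωB97M-V/def2-TZVP//B3LYP-D3(BJ)/def2-SVP in the gas phase.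

Where do we count from? Everything so far starts at the separated molecules. The other zero is the complex, and from it we write a barrier that comes to 28.2 kcal/mol above the complex of the two partners, in electronic energy at ωB97M-V/def2-TZVP//B3LYP-D3(BJ)/def2-SVP in the gas phase. That same zero carries a barrier that comes to 31.9 kcal/mol above the complex of the two partners, in free energy (low modes after Grimme, 1 atm) at ωB97M-V/def2-TZVP//B3LYP-D3(BJ)/def2-SVP in the gas phase.

Where does the step lead?

The step has a reaction energy of -31.6 kcal/mol between the separate, relaxed molecules of the two sides, in electronic energy at ωB97M-V/def2-TZVP//B3LYP-D3(BJ)/def2-SVP in the gas phase. The blind forecast of -18.0 kcal/mol for the reaction energy in electronic energy between the separate, relaxed molecules of the two sides at ωB97M-V/def2-TZVP//B3LYP-D3(BJ)/def2-SVP in the gas phase lies 13.6 kcal/mol over the calculated value.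

The path has a reaction energy of -22.8 kcal/mol between the minima at the two ends of the path, in electronic energy at ωB97M-V/def2-TZVP//B3LYP-D3(BJ)/def2-SVP in the gas phase.

We also note a reaction energy of -20.0 kcal/mol between the minima at the two ends of the path, in electronic energy at B3LYP-D3(BJ)/def2-SVP in the gas phase.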